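What can be read off before any energy is named? The reaction as drawn is `C=CC[N+:4](=[CH2:7])[O-:2].CC(=O)[C:8](C)=[CH2:1]>>C=CC[N:4]1[CH2:7][C@:8](C)(C(C)=O)[CH2:1][O:2]1`. The nitrone `C=CC[N+:4](=[CH2:7])[O-:2]` carries an allyl group on N4, and its two ends, C7 and O2, are the atoms that take up new bonds. The alkene `[CH2:1]=[C:8](C)C(C)=O` has a bare methylene end, C1, and a substituted end, C8, which bears a methyl group and an acetyl group. Two bonds form, C7-C8 and O2-C1, and the product `C=CC[N:4]1[CH2:7][C@:8](C)(C(C)=O)[CH2:1][O:2]1` holds a ring of five atoms: N4, C7, C8, C1 and O2. The second member keeps the nitrone and the methyl group and replaces the acetyl group by a methylsulfonyl group, in the alkene `[CH2:1]=[C:8](C)S(C)(=O)=O`. The one change sits directly on C8, an atom that gains a bond.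

What should such a swap do to the barrier? A blind forecast comes from the structures alone. The forecaster reasoned that the flat acetyl group would conjugate with the double bond and polarize it toward the nitrone oxygen. The forecaster argued that the methylsulfonyl group would withdraw mainly by induction and polarize the alkene less. It also expected the tetrahedral sulfonyl group to stand in the way of the forming C7-C8 bond more than an acetyl group that could turn aside. The forecaster concluded that the acetyl member would have the lower barrier and guessed a size for the gap between the two.

The setting, unless another is named: electronic energy, ωB97M-V/def2-TZVP//B3LYP-D3(BJ)/def2-SVP, the gas phase, with a barrier measured from the separated molecules. Each member's transition state is the exo one; the endo paths are not compared here. The blind forecast that the acetyl member would have the lower barrier does not hold: the barrier in electronic energy above the separated molecules at ωB97M-V/def2-TZVP//B3LYP-D3(BJ)/def2-SVP in the gas phase for the methylsulfonyl member, 7.8 kcal/mol, is lower than that for the acetyl member, 11.2 kcal/mol. How wide is the gap, then? The barrier in electronic energy above the separated molecules at ωB97M-V/def2-TZVP//B3LYP-D3(BJ)/def2-SVP in the gas phase of the methylsulfonyl member lies 3.4 kcal/mol below that of the acetyl member. Set against that figure, the blind forecast of 2.5 kcal/mol for the gap by which the acetyl member would lie below the other, both barriers taken in electronic energy above the separated molecules at ωB97M-V/def2-TZVP//B3LYP-D3(BJ)/def2-SVP in the gas phase, came out 5.9 kcal/mol too large.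

Two barriers leave open what the bonds are doing at the transition state. The bond to ask about is C7-C8, at the atom that carries the change, and then O2-C1 at the methylene end. By bond order is meant the Wiberg bond order in the IAO basis, at B3LYP-D3(BJ)/def2-SVP. Do the lengths of these bonds, their progress or their balance differ between the members? The two members are about the same in the C7-C8 distance, the O2-C1 distance, the mean share of their change in bond order that the two forming bonds have made and the synchronicity, all at the transition state. And within the methylsulfonyl member, how do the two forming bonds stand against each other? O2-C1 and C7-C8 are about equally far along at the transition state of the methylsulfonyl member. What of the position of the transition state along the path? The transition state is central in both members.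

Where does each step end in energy? The reaction energy in electronic energy between the separate, relaxed molecules of the two sides at ωB97M-V/def2-TZVP//B3LYP-D3(BJ)/def2-SVP in the gas phase for the methylsulfonyl member, -35.9 kcal/mol, is lower than that for the acetyl member, -30.6 kcal/mol. One question remains: what do the same two barriers look like at the level that gave the geometries? The barrier in electronic energy above the separated molecules at B3LYP-D3(BJ)/def2-SVP in the gas phase for the methylsulfonyl member, 1.1 kcal/mol, is lower than that for the acetyl member, 6.5 kcal/mol.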